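`O=[C:3]=[CH:5]Cl.C[CH:9]=[O:2]`

Bonds to make and break here, by label: C5-C9, C3-O2, C5-C3 and C9-O2, all in this reaction: `O=[C:3]=[CH:5]Cl.C[CH:9]=[O:2]>>C[C@H:9]1[C@H:5](Cl)[C:3](=O)[O:2]1`. As drawn, from left to right, this step is a [2+2] cycloaddition of a ketene with a carbonyl compound to a beta-lactone.

Who is who, for later me. The ketene is chloroketene, `O=[C:3]=[CH:5]Cl`. Its C3 is the middle carbon, with two double bonds: one to C5 and one to an oxygen that carries no label. C5 is the end carbon and bears one chlorine and one hydrogen, so its three neighbours are C3, chlorine and hydrogen. The carbonyl compound is acetaldehyde, `C[CH:9]=[O:2]`. Its C9 bears a methyl group and one hydrogen and has a double bond to O2, which has C9 as its one neighbour.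

Now the changes, bond by bond. C5-C9 forms: a new carbon-carbon bond that joins the chlorine-bearing end of the ketene to the carbonyl carbon of the aldehyde. C3-O2 forms: a new carbon-oxygen bond that joins the middle carbon of the ketene to the oxygen of the aldehyde. C5-C3 drops to a single bond. C9-O2 drops to a single bond. As drawn, neither of these two is broken outright, and each stays as a link between the same two atoms. The double bond from C3 to the unlabelled oxygen stands on neither list. The chlorine on C5 and the methyl group on C9 also stay in place.

The product is `C[C@H:9]1[C@H:5](Cl)[C:3](=O)[O:2]1`, and what is new in it is a four-membered ring of C3, C5, C9 and O2. C3 is now a ring carbonyl carbon bonded to O2. C5 and C9 each have four neighbours, one of them a hydrogen, and both are drawn as stereocentres with a defined configuration.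

In this class two molecules meet at the saddle point; level, geometries and harmonic frequencies: B3LYP-D3(BJ)/def2-SVP; ideal gases, 298.15 K, 1 atm each; barriers count from the separated molecules. The Gibbs free energy of activation is the electronic barrier plus the changes in zero-point energy and thermal enthalpy, plus the entropy term, which is minus the temperature times the change in entropy. In electronic energy 12.2 kcal/mol, in free energy 26.0 kcal/mol: this reaction's correction comes to +13.8 kcal/mol. By itself the entropy term is +12.7 kcal/mol: two molecules that moved freely are one unit at the saddle point, and that motion is now vibration. Four in five of 380 counted reactions of the class show a correction from +13.6 kcal/mol to +15.1 kcal/mol, median +14.2 kcal/mol; here it lies inside that range. Adding 14.2 kcal/mol to the electronic barrier of each of these reactions gave the one in free energy to within 0.9 kcal/mol in at least four cases in five: the margin to keep. 12.2 kcal/mol plus 14.2 kcal/mol makes 26.4 kcal/mol; computed: 26.0 kcal/mol; the gap, 0.4 kcal/mol, lies inside the margin.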